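`C[C:9](C)=[N+:6]=[N-:5].CCOC(=O)C[C:1]#[CH:8]`

What happens, bond by bond, when this diazo compound meets this alkyne?

Let us begin with the ring of five atoms in which the bonds change: C9, N6 and N5 from the diazo compound, C8 and C1 from the alkyne. Here is the reaction as drawn, with those atoms labelled: `C[C:9](C)=[N+:6]=[N-:5].CCOC(=O)C[C:1]#[CH:8]>>CCOC(=O)C[C:1]1=[CH:8][N:5]=[N:6][C:9]1(C)C`.

The step drawn here, read from left to right, is a 1,3-dipolar cycloaddition of a diazo compound to an alkyne.

Now read the two sides slowly. On the left, C9 carries two methyl groups and a double bond to N6, and N6 carries a double bond to N5; N6 bears the formal plus charge and N5 the formal minus charge. In the other molecule, C1 and C8 share the triple bond; C8 bears a hydrogen, and C1 bears a methylene group that leads on to the ethyl ester. On the right, C9 is joined to C1 and N5 is joined to C8, so a ring closes, and that ring holds all five labelled atoms. Two bonds form, then: C9-C1 and N5-C8. C9-N6 drops to a single bond, and C1-C8 goes from a triple bond to a double bond. The two methyl groups stay on C9, and the ester chain stays on C1.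

The drawing gives us the two sides; the path between them comes from the calculation. We need two conventions for it. For the energies, unless something else is named, barriers are counted from the complex of the two partners and given in electronic energy, in the gas phase, at B3LYP-D3(BJ)/def2-SVP. For the bonds, charges are IAO charges and bond orders are Wiberg bond orders in the IAO basis.

Now follow the reaction along its path. Look at the pairs C9 with C1 and N5 with C8: once 24% of the stretch of the path in which the bonds change lies behind, the electronic energy at B3LYP-D3(BJ)/def2-SVP in the gas phase has come to 16.0 kcal/mol above the complex of the two partners; C9-C1 measures 2.42 Å (bond order 0.19), N5-C8 measures 2.35 Å (0.19).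

Where does the transition state lie? The transition state is reached at 31% of the stretch of the path in which the bonds change.

How high does it stand? The climb comes out as a 16.7 kcal/mol barrier at B3LYP-D3(BJ)/def2-SVP in the gas phase, in electronic energy, above the complex of the two partners. Beside it stands an 18.1 kcal/mol barrier at ωB97M-V/def2-TZVP//B3LYP-D3(BJ)/def2-SVP in the gas phase, in electronic energy, above the complex of the two partners.

And how far have the two forming bonds come at that point? At the transition state the two forming bonds stand, on average, at 25% of their change in bond order; under 40% counts as early and over 60% as late, so it is early; the per cent of the stretch measures something else, the place on the way.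

Along the path the bonds change in one stage.

Go on along the path and stay with the same atoms. Keep your eye on C9-C1 and N5-C8: once 73% of the stretch of the path in which the bonds change lies behind, the electronic energy at B3LYP-D3(BJ)/def2-SVP in the gas phase has come to 13.1 kcal/mol below the complex of the two partners; C9-C1 measures 1.82 Å (bond order 0.81), N5-C8 measures 1.85 Å (0.77).

At 73% of that stretch the path is not yet at its end: the energy there lies 37.7 kcal/mol above the minimum at the product end of the path. The step as a whole carries a -50.8 kcal/mol reaction energy at B3LYP-D3(BJ)/def2-SVP in the gas phase, in electronic energy, between the minima at the two ends of the path.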